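Read the two diazo compounds from the carbon end. In `[N-]=[N+]=Cc1ccc(Cl)cc1` the diazo carbon carries a 4-chlorophenyl group; in `CC(=O)C=[N+]=[N-]` the same carbon carries an acetyl group. Their partner in both cases is `C#CC(F)F`, an alkyne with one hydrogen at its end and a difluoromethyl group on its inner carbon.

Which atoms are joined? The labelled reactions are `Clc1ccc([CH:4]=[N+:3]=[N-:1])cc1.FC(F)[C:7]#[CH:8]>>FC(F)[C:7]1=[CH:8][C@@H:4](c2ccc(Cl)cc2)[N:3]=[N:1]1` for the 4-chlorophenyl member and `CC(=O)[CH:4]=[N+:3]=[N-:1].FC(F)[C:7]#[CH:8]>>CC(=O)[C@H:4]1[N:3]=[N:1][C:7](C(F)F)=[CH:8]1` for the acetyl member. The diazo carbon is C4, the terminal nitrogen is N1, and the alkyne carbons are C7 and C8. C4-C8 forms and N1-C7 forms, closing a ring of five atoms. The one change sits directly on C4, an atom that gains a bond.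

What should that change do to the barrier? The forecaster reasoned that the difluoromethyl group would leave the triple bond somewhat electron-poor, so that the diazo compound should act as the donor. The barrier should then depend on how electron-rich the dipole is. The 4-chlorophenyl group was thought to leave the carbon end quite nucleophilic. The acetyl group should pull electron density out of the dipole and stabilise the starting diazo compound. The forecaster concluded that the 4-chlorophenyl member would have the lower barrier, by a clear margin.

The setting, unless another is named: electronic energy, ωB97M-V/def2-TZVP//B3LYP-D3(BJ)/def2-SVP, the gas phase; a barrier is measured from the separated molecules. The blind forecast that the 4-chlorophenyl member would have the lower barrier holds: the barrier in electronic energy above the separated molecules at ωB97M-V/def2-TZVP//B3LYP-D3(BJ)/def2-SVP in the gas phase for the 4-chlorophenyl member, 12.7 kcal/mol, is lower than that for the acetyl member, 15.1 kcal/mol. On the size of the gap, the blind forecast of 5.0 kcal/mol for the gap by which the 4-chlorophenyl member would lie below the other, both barriers taken in electronic energy above the separated molecules at ωB97M-V/def2-TZVP//B3LYP-D3(BJ)/def2-SVP in the gas phase, came out 2.6 kcal/mol too large.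

How far apart do the two members stand? The barrier in electronic energy above the separated molecules at ωB97M-V/def2-TZVP//B3LYP-D3(BJ)/def2-SVP in the gas phase of the 4-chlorophenyl member lies 2.4 kcal/mol below that of the acetyl member.

The question now moves to the transition states themselves, in each of which the reacting atoms form a ring of five atoms. In the acetyl member that state is s-trans, with the carbonyl oxygen on the side of its bond to C4 away from the double bond C4-N3. Bond orders are Wiberg bond orders in the IAO basis and charges are IAO charges, at B3LYP-D3(BJ)/def2-SVP. The transition state is early in both members.

The bonds to ask about are C4-C8, which starts from the atom bearing the changed group, and N1-C7 at the other end of the diazo unit. The two members are about the same in the share of its change in bond order that C4-C8 has made, the share of its change in bond order that N1-C7 has made, the charge on N1, the charge on C8 and the charge on C7, all at the transition state.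

What charge sits on C4, the atom that carries the changed group? The charge on C4 at the transition state of the 4-chlorophenyl member, -0.12 e, is more positive than that at the transition state of the acetyl member, -0.16 e.

Where does the step end? In both members it ends at the five-membered ring. The reaction energy in electronic energy between the separate, relaxed molecules of the two sides at ωB97M-V/def2-TZVP//B3LYP-D3(BJ)/def2-SVP in the gas phase for the 4-chlorophenyl member, -56.2 kcal/mol, is lower than that for the acetyl member, -52.1 kcal/mol.

A final question concerns the level used for the geometries: how do the two barriers stand there? The barrier in electronic energy above the separated molecules at B3LYP-D3(BJ)/def2-SVP in the gas phase for the 4-chlorophenyl member, 9.7 kcal/mol, is lower than that for the acetyl member, 11.8 kcal/mol.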